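Consider first what the two drawn molecules carry at their reacting atoms. In `CC(=O)[C:4]#[N+:7][O-:9]` an acetyl group sits on C4, and C4 is triply bonded to N7. N7 bears a formal positive charge and is joined to O9, which bears a formal negative charge. In `C/[CH:1]=[CH:2]\OC` the double bond runs between C1 and C2, with a methoxy group on C2 and a methyl group on C1. The two ends of this double bond thus carry different groups, and the chain of C4, N7 and O9 also has two different ends. The step drawn here, read from left to right, is a 1,3-dipolar cycloaddition of a nitrile oxide to an alkene.

In the drawn product `CO[C@H:2]1[O:9][N:7]=[C:4](C(C)=O)[C@H:1]1C` the atoms C4, N7, O9, C2 and C1 make up a five-membered ring, with the acetyl group on C4, the methyl group on C1 and the methoxy group on C2. Reading across the arrow, C4-C1 forms and O9-C2 forms, so two new bonds close the ring. C1-C2 drops to a single bond, and C4-N7 drops to a double bond.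

The structures leave several questions open. Where along the path does the transition state lie, and how high is the barrier? Do C4-C1 and O9-C2 change together or one after the other?

For the numbers that follow, unless something else is named, an energy here is an electronic energy at B3LYP-D3(BJ)/def2-SVP in the gas phase, and a barrier is counted from the complex of the two partners. Likewise, charges are IAO charges and bond orders are Wiberg bond orders in the IAO basis.

The atoms to watch are two pairs, C4 with C1 and O9 with C2, the ends of the two new bonds. At 2% of the stretch of the path in which the bonds change the electronic energy at B3LYP-D3(BJ)/def2-SVP in the gas phase is 5.2 kcal/mol above the complex of the two partners, with C4-C1 at 2.53 Å (bond order 0.08), O9-C2 at 2.99 Å (0.04).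

Next comes the transition state, and the question of its place. The transition state lies at 19% of the stretch of the path in which the bonds change. Judged by how far the bond changes have come, the transition state is early. Its height is the next thing to ask about. The saddle point has a barrier in electronic energy above the complex of the two partners at B3LYP-D3(BJ)/def2-SVP in the gas phase that comes to 7.4 kcal/mol. Beside it stands a barrier in electronic energy above the complex of the two partners at ωB97M-V/def2-TZVP//B3LYP-D3(BJ)/def2-SVP in the gas phase that comes to 11.1 kcal/mol.

The next place to look at lies beyond the saddle point, with the same two pairs of atoms in view. At 25% of the stretch of the path in which the bonds change the electronic energy at B3LYP-D3(BJ)/def2-SVP in the gas phase is 7.0 kcal/mol above the complex of the two partners, with C4-C1 at 2.15 Å (bond order 0.34), O9-C2 at 2.76 Å (0.13).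

At 25% of that stretch the path is not yet at its end: the energy there lies 52.8 kcal/mol above the minimum at the product end of the path. The calculation finds a reaction energy of -45.8 kcal/mol in electronic energy between the minima at the two ends of the path at B3LYP-D3(BJ)/def2-SVP in the gas phase.

Do the two new bonds change together or one after the other? Along the path the bonds change in one stage. Each new bond can then be followed on its own along the stretch. C4-C1 reaches half of its change at 33% of the stretch of the path in which the bonds change. O9-C2 reaches half of its change at 68% of that stretch. As for the sequence, along the path O9-C2 lags behind C4-C1. For steps of this kind the more reliable ωB97M-V/def2-TZVP puts the reaction energy about 10 kcal/mol lower than B3LYP-D3(BJ)/def2-SVP does, which would make it about -56 kcal/mol for this step.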